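Notes to self on this one step. Begin with what the forecaster had: the drawn structures, the bonds that change, the level and the medium. It saw none of the calculated numbers, neither energies nor lengths. The step as drawn: `[cH:6]1[c:7](CSC[C@H]2O[C@@H](n3c4c(nc3)c(ncn4)N)[C@@H]([C@@H]2O)O)n[nH][c:4]1[O:1][C:10](C)([CH:5]=[CH2:2])C>>[C:4]1(=[O:1])NN=[C:7]([C@@H:6]1[CH2:2][CH:5]=[C:10](C)C)CSC[C@H]1O[C@@H](n2c3c(c(N)ncn3)nc2)[C@@H]([C@@H]1O)O`. In kind, the step is a Claisen rearrangement of an allyl aryl ether.

Reading the drawing: the reactant holds a five-membered ring with two adjacent nitrogens. O1 stands on the ring carbon C4 and links it to C10, which carries two methyl groups and the vinyl group made of C5 and C2. C6 is the ring carbon with a hydrogen, between C4 and C7, and C7 carries the sulfur-linked side chain. C2-C6 forms and C10-O1 breaks. O1-C4 turns into a double bond, and so does C5-C10. C2-C5, C4-C6 and C6-C7 each drop to a single bond. In the product O1 is a carbonyl oxygen on C4, and C6 bears a hydrogen and the new chain.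

How high should the barrier be? The forecaster reasoned that C6 would be a good nucleophilic terminus for the new bond. It also argued that the carbonyl of the product should give a good driving force. The forecaster judged that the two methyl groups on C10 would matter most. The forecaster reasoned that they would weaken the bond to oxygen and stabilise cationic character at that carbon. The forecaster concluded that these features should lower the barrier.

And the bonds at the top? The forecaster pictured a dissociative transition state with an allyl cation-like fragment over the ring. It expected C10-O1 to be strongly stretched there. The forecaster reasoned that C2-C6 should stay long because the tertiary centre would make the transition state early in bond formation.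

Now the calculation. Behind the coordinates and energies stands a neural network potential, OrbMol v2. For the energies here, numbers mean gas-phase electronic energy, counted from the minimum on the reactant side, where nothing else is named. The step comes with a barrier that comes to 26.1 kcal/mol. The blind guess of 27.0 kcal/mol for the barrier lies 0.9 kcal/mol over the calculated value. For the step as a whole, the computation returns a reaction energy that comes to -9.8 kcal/mol between the path's two minima. The path was followed from one starting conformer.

Now the structure of the saddle point, bond by bond. For the numbers on bonds, bond orders are Wiberg values, taken from GFN2-xTB. The ring shows C4-C6 with a bond order of 1.22 at the transition state and C6-C7 with a bond order of 1.25. Around the oxygen, the optimised structure shows O1-C4 with a bond order of 1.43. The chain shows C5-C10 with a bond order of 1.37 and C2-C5 with a bond order of 1.55.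

The carbon-oxygen bond comes next. The geometry gives C10-O1 of length 1.46 Å in the path's first minimum. Beside it stand C10-O1 with a bond order of 0.28 in the transition structure and a C10-O1 distance of 2.09 Å at the saddle. The guess of 2.35 Å for C10-O1 is 0.26 Å longer than the calculated value.

Last comes the new carbon-carbon bond. The computed structure has a C2-C6 distance of 1.53 Å at the path's end. Beside it stand C2-C6 with a bond order of 0.27 at the saddle point and a C2-C6 distance of 2.29 Å at the saddle point. The forecast of 2.45 Å for C2-C6 is 0.16 Å longer than the calculated value. The potential was fitted to ωB97M-V in def2-TZVPD. To match DFT on similar steps, the energy of the saddle point was lowered by three tenths of a kcal/mol.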